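Notes to self on this cycloaddition. Two bonds to make in `C/[N+:7]([CH2-:4])=[CH:9]/[C:6](C)=[O:3].N#CC[CH:2]=[CH2:1]>>C[N:7]1[CH2:4][C@@H:2](CC#N)[CH2:1][C@@H:9]1[C:6](C)=[O:3]`: C9-C1 and C4-C2. Nothing has to break outright; C1-C2 drops to a single bond.

Now the partners. `[CH2-:4]/[N+:7](C)=[CH:9]\[C:6](C)=[O:3]` is an azomethine ylide: N7 carries the formal plus charge, the methylene carbon C4 carries the formal minus charge, and N7 has a double bond to C9. N7 also bears a methyl group. C9 bears one hydrogen and the acetyl group, whose carbonyl carbon is C6 and whose oxygen is O3. `[CH2:1]=[CH:2]CC#N` is a terminal alkene: C1 is the methylene end, C2 is the inner carbon, and C2 bears the cyanomethyl group. The cyano group is drawn unchanged on both sides of the arrow.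

`C[C:6](=[O:3])[C@H:9]1[CH2:1][C@H:2](CC#N)[CH2:4][N:7]1C` is a five-membered ring with one nitrogen. Walking round it: N7, C4, C2, C1, C9, back to N7. Which carbon meets which? C4 ends up on the alkene carbon with the substituent, and C9 on the methylene end. The acetyl group on C9 and the cyanomethyl group on C2 therefore stand on ring carbons linked through C1. Both C2 and C9 are drawn as stereocentres in the product.

The carbon-nitrogen double bond of the ylide is drawn as a single bond in the product, and the formal charges on N7 and C4 are gone, leaving a neutral ring. C4-N7 and C9-C6 are drawn single on both sides, and C6-O3 double on both sides. No hydrogen moves: C4 and C1 are methylene carbons on both sides, and C9 and C2 each keep one hydrogen. Nothing leaves either, so every atom of both partners ends up in the product. The transition state of this step is endo, with the acetyl carbonyl group s-cis to the ylide's N7-C9 double bond.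

Energies are electronic, at B3LYP-D3(BJ)/def2-SVP; the barrier is counted from the complex of the two partners; each number in a solvent rests on single points at the gas-phase geometries and is set against the gas phase; 0.5 kcal/mol or less counts as about the same. The calculation gives this step a barrier of 12.5 kcal/mol in the gas phase. In the conductor-like model acetonitrile lowers the barrier by 0.6 kcal/mol and toluene lowers it by 0.3 kcal/mol: the second counts as about the same as in the gas phase. In SMD acetonitrile lowers the barrier by 1.1 kcal/mol and toluene lowers it by 0.6 kcal/mol. The conductor-like model and SMD lie within 0.5 kcal/mol of each other in the barrier, for each solvent. The charges are IAO charges. The labelled atoms are C1 and C2 of the alkene, C4, N7 and C9 of the ylide, and C6 and O3 of the acetyl group; at them C9-C1 and C4-C2 form and C1-C2 drops to a single bond. Signs aside, the labelled atoms bear 0.16 e less charge at the transition state than at the reactant end of the path. Take 100 steps computed alike whose labelled atoms bear over 0.10 e less charge, signs aside, at the transition state: acetonitrile in the conductor-like model lowers the barrier in 31 of them, leaves it about the same in 35 and raises it in 34; this step is among the 31 with the lower barrier; in SMD acetonitrile lowers this step's barrier.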